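`C[N:9]=[N+:1]=[N-:6].C[C:5](C)=[CH:2]Oc1ccccc1`

Look at the ring of five reacting atoms in which the bonds change: N9, N1 and N6 come from `C[N:9]=[N+:1]=[N-:6]`, C5 and C2 from `C[C:5](C)=[CH:2]Oc1ccccc1`. What do you find on each partner? Along the nitrogen chain, N9 carries a methyl group, N6 stands at the terminal position, and N1 lies between them. Across the double bond, C5 carries two methyl groups, while C2 carries one hydrogen and the phenoxy group. Each molecule offers two ends, N9 and N6 on one side, C5 and C2 on the other. How can these ends meet? In exactly two ways, as you can see from the drawing alone.

Here is the fork. Along one path, drawn as `C[N:9]=[N+:1]=[N-:6].C[C:5](C)=[CH:2]Oc1ccccc1>>C[N:9]1[N:1]=[N:6][C:5](C)(C)[C@H:2]1Oc1ccccc1`, N9-C2 forms and N6-C5 forms. The carbon with the two methyl groups ends up on the terminal nitrogen, in `CN1N=NC(C)(C)[C@H]1Oc1ccccc1`. The other path, drawn as `C[N:9]=[N+:1]=[N-:6].C[C:5](C)=[CH:2]Oc1ccccc1>>C[N:9]1[N:1]=[N:6][C@@H:2](Oc2ccccc2)[C:5]1(C)C`, pairs the atoms crosswise: N9-C5 forms and N6-C2 forms. Here that same carbon ends up on the substituted nitrogen, in `C[N:9]1[N:1]=[N:6][C@@H:2](Oc2ccccc2)[C:5]1(C)C`. Both products hold a ring of five atoms, and in both N9-N1 drops to a single bond and C2-C5 drops to a single bond. The difference lies in the pairing alone. What stays open? How far have the new bonds come at each transition state? How high is each barrier, and which pairing has the smaller one? What separates the two transition states?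

Start with the bonds themselves. Bond orders are Wiberg bond orders in the IAO basis, at B3LYP-D3(BJ)/def2-SVP. Take the pairing of N9 with C2 and N6 with C5, the path with the methyl-bearing carbon at terminal nitrogen. How far have its two new bonds come at the saddle point? N9-C2 stands at 29% of its change in bond order at the transition state of the methyl-bearing carbon at terminal nitrogen path, and N6-C5 stands at 42% of its change in bond order. Now turn to the crosswise pairing, N9 with C5 and N6 with C2. Put the same question to its saddle point. N9-C5 stands at 32% of its change in bond order at the transition state of the methyl-bearing carbon at substituted nitrogen path, and N6-C2 stands at 35% of its change in bond order.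

With both saddle points described, you can ask for their heights. The setting, unless another is named: electronic energy, ωB97M-V/def2-TZVP//B3LYP-D3(BJ)/def2-SVP, the gas phase, with a barrier measured from the separated molecules. How high is each barrier, with the two paths side by side? From the methyl-bearing carbon at terminal nitrogen path to the methyl-bearing carbon at substituted nitrogen path the barrier in electronic energy above the separated molecules at ωB97M-V/def2-TZVP//B3LYP-D3(BJ)/def2-SVP in the gas phase goes up by 1.9 kcal/mol, from 20.9 kcal/mol to 22.8 kcal/mol. Which pairing does the calculation favour? The methyl-bearing carbon at terminal nitrogen path is favoured over the methyl-bearing carbon at substituted nitrogen path, of the paths computed.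

What sets the two transition states apart? Begin with the overall progress of the new bonds. The mean share of their change in bond order that the two forming bonds have made at the transition state of the methyl-bearing carbon at terminal nitrogen path, 35%, and that at the transition state of the methyl-bearing carbon at substituted nitrogen path, 33%, are about the same. Where on the path do they stand? The transition state is early in both paths. And how evenly do the two new bonds of each path advance? The synchronicity at the transition state of the methyl-bearing carbon at substituted nitrogen path, 0.95, is larger than that at the transition state of the methyl-bearing carbon at terminal nitrogen path, 0.81.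

Now look past the saddle points to the two ring products. The reaction energy in electronic energy between the separate, relaxed molecules of the two sides at ωB97M-V/def2-TZVP//B3LYP-D3(BJ)/def2-SVP in the gas phase on the methyl-bearing carbon at substituted nitrogen path, -31.9 kcal/mol, is higher than that on the methyl-bearing carbon at terminal nitrogen path, -35.5 kcal/mol. Finally, you can read the gap between the barriers a second way: the barrier in electronic energy above the separated molecules at B3LYP-D3(BJ)/def2-SVP in the gas phase on the methyl-bearing carbon at substituted nitrogen path, 16.0 kcal/mol, is higher than that on the methyl-bearing carbon at terminal nitrogen path, 14.1 kcal/mol.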